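Two new bonds have to be made in `C[c:9]1[n:8][n:1][cH:7][n:10][n:2]1.CCO[C:4]#[CH:3]>>CCO[C:4]1=[CH:3][C@H:7]2[N:1]=[N:8][C@:9]1(C)[N:2]=[N:10]2`: C9-C4 and C7-C3. C9 bears the methyl group and C7 bears a hydrogen atom, and in the six-membered ring of the azine two nitrogen atoms lie between them on either side. On the alkyne, C4 carries the ethoxy group and C3 carries hydrogen. C4-C3 is a triple bond on the left and a double bond on the right. As drawn in the product, C9-N8, N1-C7, C9-N2 and N10-C7 each drop to a single bond, and N8-N1 and N2-N10 each rise to a double bond. C7 and C9 end up as bridgeheads, linked by three bridges of two atoms each. The step drawn here, read from left to right, is a Diels-Alder reaction of an azine with an alkyne.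

The saddle point of this step and the minima on both sides were optimised at B3LYP-D3(BJ)/def2-SVP, and every further level here is a single point on those structures. How high is the barrier to closing C9-C4 and C7-C3, and what is the energy of the whole step? How far do these two numbers differ from level to level?

For the numbers that follow, unless the sentence names something else, read every energy as electronic energy at B3LYP-D3(BJ)/def2-SVP in the gas phase and every barrier as measured from the separated molecules. On the optimised structures the calculation arrives at a barrier that comes to 12.2 kcal/mol in electronic energy above the separated molecules at B3LYP-D3(BJ)/def2-SVP in the gas phase. The whole step carries a -48.3 kcal/mol reaction energy in electronic energy between the separate, relaxed molecules of the two sides at B3LYP-D3(BJ)/def2-SVP in the gas phase.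

The next single point keeps the basis set and replaces the functional, which yields a barrier that comes to 9.6 kcal/mol in electronic energy above the separated molecules at PBE0-D3(BJ)/def2-SVP//B3LYP-D3(BJ)/def2-SVP in the gas phase. The step there carries a -57.1 kcal/mol reaction energy in electronic energy between the separate, relaxed molecules of the two sides at PBE0-D3(BJ)/def2-SVP//B3LYP-D3(BJ)/def2-SVP in the gas phase. From B3LYP-D3(BJ)/def2-SVP to PBE0-D3(BJ)/def2-SVP//B3LYP-D3(BJ)/def2-SVP the barrier, counted from the separated molecules, falls by 2.6 kcal/mol; both barriers are in electronic energy in the gas phase.

The following single point keeps that functional and changes the basis set, and the result is a barrier that comes to 12.6 kcal/mol in electronic energy above the separated molecules at PBE0-D3(BJ)/def2-TZVP//B3LYP-D3(BJ)/def2-SVP in the gas phase. For the whole step it assigns a -53.2 kcal/mol reaction energy in electronic energy between the separate, relaxed molecules of the two sides at PBE0-D3(BJ)/def2-TZVP//B3LYP-D3(BJ)/def2-SVP in the gas phase. From B3LYP-D3(BJ)/def2-SVP to PBE0-D3(BJ)/def2-TZVP//B3LYP-D3(BJ)/def2-SVP the barrier, counted from the separated molecules, moves by 0.4 kcal/mol: the two values count as about the same; both barriers are in electronic energy in the gas phase.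

Two further levels remain. One of them supplies a barrier that comes to 19.3 kcal/mol in electronic energy above the separated molecules at B3LYP/6-31G(d)//B3LYP-D3(BJ)/def2-SVP in the gas phase. Alongside it stands a -43.3 kcal/mol reaction energy in electronic energy between the separate, relaxed molecules of the two sides at B3LYP/6-31G(d)//B3LYP-D3(BJ)/def2-SVP in the gas phase. From B3LYP-D3(BJ)/def2-SVP to B3LYP/6-31G(d)//B3LYP-D3(BJ)/def2-SVP the barrier, counted from the separated molecules, rises by 7.1 kcal/mol; both barriers are in electronic energy in the gas phase.

The last single point supplies a barrier that comes to 16.7 kcal/mol in electronic energy above the separated molecules at M06-2X/6-311+G(d,p)//B3LYP-D3(BJ)/def2-SVP in the gas phase. Alongside it stands a -47.6 kcal/mol reaction energy in electronic energy between the separate, relaxed molecules of the two sides at M06-2X/6-311+G(d,p)//B3LYP-D3(BJ)/def2-SVP in the gas phase. From B3LYP-D3(BJ)/def2-SVP to M06-2X/6-311+G(d,p)//B3LYP-D3(BJ)/def2-SVP the barrier, counted from the separated molecules, rises by 4.5 kcal/mol; both barriers are in electronic energy in the gas phase.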